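Let us put the reactant on the board and read it as drawn: `NC(=O)[N+:6](O)([O-:7])[C:1](N)=O`. In the middle sits N6, a nitrogen with a formal positive charge and four neighbours. Two of these neighbours are carbamoyl carbons, each bearing an amino group and a carbonyl oxygen; one of them is C1. The third neighbour is a hydroxyl oxygen, and the fourth is O7, an oxygen with a formal negative charge and no other partner. So C1 and O7 both hang on N6, and they have no bond between them.

Now the product: `NC(=O)[N:6](O)[O:7][C:1](N)=O`. Here O7 stands between N6 and C1, and both formal charges are gone. The carbamoyl group has moved from nitrogen to oxygen. Reading the two drawings side by side, C1-O7 forms and N6-C1 breaks. The second carbamoyl group and the hydroxyl group stay on N6. The reacting atoms C1, N6 and O7 form a ring of three atoms at the transition state.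

What do we want to know? How high is the climb? Where on the path does the transition state lie? How far have the two bonds come there? And does the path show one stage or several?

We need conventions on the board. For the energies, the level is B3LYP-D3(BJ)/def2-SVP in the gas phase and the energies are given in electronic energy, unless something else is named; a barrier is counted from the minimum at the reactant end of the path. For the bonds, bond orders are Wiberg bond orders in the IAO basis and charges are IAO charges.

We start at the reactant end and look at the gap between C1 and O7, and at the bond that still holds C1 to nitrogen: at 1% of the stretch of the path in which the bonds change the electronic energy at B3LYP-D3(BJ)/def2-SVP in the gas phase is 12.1 kcal/mol above the minimum at the reactant end of the path, with C1-O7 at 1.93 Å (bond order 0.21), N6-C1 at 1.51 Å (0.78).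

Next we ask where the top is. According to the calculation, the transition state comes at 17% of the stretch of the path in which the bonds change. Reading the position by the bonds themselves, judged by how far the bond changes have come, the transition state is early. For the height of that top, we get a 16.3 kcal/mol barrier in electronic energy above the minimum at the reactant end of the path at B3LYP-D3(BJ)/def2-SVP in the gas phase. A single-point energy on the same geometries yields a 12.8 kcal/mol barrier in electronic energy above the minimum at the reactant end of the path at ωB97M-V/def2-TZVP//B3LYP-D3(BJ)/def2-SVP in the gas phase.

How do the two bonds stand against each other at the top? In the computed structure, at the transition state, N6-C1 is less advanced than C1-O7. Along the path, C1-O7 is half changed at 22% of the stretch of the path in which the bonds change, and N6-C1 is half changed at 33% of that stretch. As for the shape of the profile, the path runs in one stage.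

Beyond the top we look at the same two distances again, now asking what is left between N6 and C1 and where the energy stands: at 75% of the stretch of the path in which the bonds change the electronic energy at B3LYP-D3(BJ)/def2-SVP in the gas phase is 11.6 kcal/mol below the minimum at the reactant end of the path, with C1-O7 at 1.41 Å (bond order 0.88), N6-C1 at 2.12 Å (0.04).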